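I start with the drawn reaction: `C1N(CCNC1)c1c([c:2]c(Br)cc1)N(C(=O)c1cccc2ccccc12)C[CH:6]=[CH2:3]>>O=C(N1c2c(N3CCNCC3)ccc(Br)[c:2]2[C@@H:6]([CH2:3])C1)c1c2ccccc2ccc1`. C2 is the aryl carbon that bears the radical. One ring neighbour of C2 carries bromine. The other ring neighbour carries the amide nitrogen. That nitrogen also holds a naphthoyl group and the allyl group. A piperazine ring stands on the aryl carbon beyond that neighbour. In the allyl group, a methylene links the nitrogen to C6. C6 is double-bonded to C3, the terminal methylene carbon. So C6 is the inner alkene carbon, and it carries one hydrogen.

This is a five-membered ring closure by an aryl radical on an allyl group.

Now the bonds. C6-C2 forms. C3-C6 falls to a single bond. In the product, C3 is a methylene carbon with the radical on it. Bromine, the amide and the piperazine ring stay as drawn.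

I have two questions about the transition state. How close are C6 and C2 there? How much has C3-C6 stretched there? The calculation places C6-C2 at 2.34 Å at the transition state, alongside C3-C6 at 1.34 Å in the transition structure. For comparison I note C3-C6 measuring 1.32 Å in the path's first minimum. For the finished bonds I note C6-C2 of length 1.52 Å at the product end and C3-C6 at 1.48 Å in the path's last minimum.

Two energies remain, and I take them in turn. Here, barriers start from the path's first minimum, as gas-phase free energy (low modes treated after Grimme, 1 atm and 298 K). The source of the energies and structures is the neural network potential OrbMol v2. How high does the barrier lie? The computation yields a 3.2 kcal/mol barrier. Where does the step land? I write down a reaction energy of -32.8 kcal/mol, between the two end minima. The path was followed from one starting conformer. The potential was built to copy ωB97M-V in def2-TZVPD.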